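At the reactant end of the path stand two molecules, `CC(C)/C=[S+]/[O-]` and `C=Cc1ccsc1`. With labels on the reacting atoms, the step as drawn is `CC(C)/[CH:5]=[S+:6]/[O-:3].c1cc([CH:9]=[CH2:8])cs1>>CC(C)[C@@H:5]1[S:6][O:3][CH2:8][C@H:9]1c1ccsc1`.

As drawn, from left to right, this step is a 1,3-dipolar cycloaddition of a sulfine (a thiocarbonyl oxide) to an alkene.

In the sulfine, C5 carries an isopropyl group and one hydrogen and is drawn with a double bond to S6. S6 bears a formal positive charge and is bonded to O3, which bears a formal negative charge. In the alkene, C9 is the carbon that bears the thiophene ring, and C8 is the methylene end. The thiophene ring is drawn alike on both sides of the arrow.

Two bonds form: C5-C9 and O3-C8. C5-S6 drops to a single bond, and C9-C8 drops to a single bond. S6 and O3 stay joined, and the isopropyl group stays on C5. In the drawn product, C5, S6, O3, C8 and C9 make up a five-membered ring, with the thiophene ring on C9 and with S6 uncharged.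

The drawing stops there, and what remains open has to come from the calculation. What follows is electronic energy at B3LYP-D3(BJ)/def2-SVP in the gas phase wherever nothing else is named, with each barrier counted from the complex of the two partners. By bond order is meant the Wiberg bond order in the IAO basis, by charge the IAO charge.

The two pairs of atoms to watch are C5 with C9 and O3 with C8, the atoms that the new bonds will join. How far apart do they stand on the climb? 24% into the stretch of the path in which the bonds change, the electronic energy at B3LYP-D3(BJ)/def2-SVP in the gas phase stands at 13.7 kcal/mol above the complex of the two partners; C5-C9 is 2.56 Å long (bond order 0.11), O3-C8 is 2.32 Å long (0.15).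

Where does the transition state lie? The transition state comes at 49% of the stretch of the path in which the bonds change. There the reacting atoms, C5, S6, O3, C8 and C9, form a ring of five atoms, in the exo shape.

How far have the two forming bonds come at that point? The two forming bonds have made 38% of their change in bond order at the transition state, on average: by that measure (under 40% early, over 60% late) it is early; where it lies on the way, in per cent of the stretch, is another measure.

How high is the transition state? The calculation gives a barrier in electronic energy above the complex of the two partners at B3LYP-D3(BJ)/def2-SVP in the gas phase that comes to 18.8 kcal/mol; next to it stands a barrier in electronic energy above the complex of the two partners at ωB97M-V/def2-TZVP//B3LYP-D3(BJ)/def2-SVP in the gas phase that comes to 26.5 kcal/mol. Along the path the bonds change in one stage.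

Past the saddle point the atoms to look at are still C5 and C9, O3 and C8. How far apart do they stand near the close of the stretch? 99% into the stretch of the path in which the bonds change, the electronic energy at B3LYP-D3(BJ)/def2-SVP in the gas phase stands at 17.5 kcal/mol below the complex of the two partners; C5-C9 is 1.75 Å long (bond order 0.89), O3-C8 is 1.48 Å long (0.94).

The point at 99% of that stretch is not the path's end: its energy stands 14.1 kcal/mol above the minimum at the product end of the path. The step comes out with a -31.6 kcal/mol reaction energy in electronic energy between the minima at the two ends of the path at B3LYP-D3(BJ)/def2-SVP in the gas phase. A basis as small as def2-SVP describes oxidised sulfur poorly. With the geometries unchanged, a better level, ωB97M-V/def2-TZVP, gives this step a reaction energy of -26.9 kcal/mol.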